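How high is the barrier for `C=[CH2:2].N=[C:3](N)[NH2:4]>>[H]/N=[CH:3]/N.C=[CH:2][NH2:4]`, and what does its transition state look like?

The forecaster pictured a cyclic exchange between two carbons the moment it saw these structures. H2 would leave C2 for C3, while the amino nitrogen N4 would leave C3 for C2.

You can check the bookkeeping in the drawing yourself. C3-H2 and N4-C2 form, C2-H2 and C3-N4 break, and C2, H2, C3 and N4 make up the ring of four atoms at the transition state. On the left, C2 belongs to a carbon-carbon double bond, and C3 carries three nitrogens, one of them N4. Partner A is `C=[CH2:2]`, which bears C2 and H2, and partner B is `N=[C:3](N)[NH2:4]`, which bears C3 and N4.

Now follow the forecaster's reasoning on the cost. It reasoned that the hydrogen would have to pass through a bridging arrangement with poor overlap. It thought that a heavy amino group sliding between two carbons would add to the expense. The forecaster judged that C2-H2 would be strong and unpolarized, and that losing C3-N4 would cost extra because of the delocalization over the three nitrogens. Neither partner was thought to offer a lone pair or a leaving group that could stage the process, but the forecaster was mistaken about the lone pair, since each nitrogen of partner B carries one. It concluded that the barrier would exceed those of ordinary pericyclic steps.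

On the geometry, the forecaster judged the exchange to be roughly balanced in energy. It reasoned that a high, symmetric-looking barrier would put the transition state midway, and it called the position central. It expected the hydrogen transfer to be the further advanced part. It also expected N4-C2 to be only partially formed, because the amino group would need a long reach between the two carbons.

Now we turn to the calculation, and one convention comes along: unless something else is named, an energy here is an electronic energy at ωB97M-V/def2-TZVP on geometries from B3LYP-D3(BJ)/def2-SVP in the gas phase, and a barrier is counted from the complex of the two partners. What does it cost to bend the two molecules into their shapes at the transition state? The 70.9 kcal/mol of electronic energy to distort partner A, the 25.4 kcal/mol of electronic energy to distort partner B and the electronic interaction energy of -12.7 kcal/mol between them add up to the barrier of 83.6 kcal/mol in electronic energy above the separated molecules at B3LYP-D3(BJ)/def2-SVP in the gas phase. For the climb itself, the calculation then gives a barrier of 93.5 kcal/mol in electronic energy above the complex of the two partners at ωB97M-V/def2-TZVP//B3LYP-D3(BJ)/def2-SVP in the gas phase. The blind forecast of 72.0 kcal/mol for the barrier in electronic energy above the complex of the two partners at ωB97M-V/def2-TZVP//B3LYP-D3(BJ)/def2-SVP in the gas phase came out 21.5 kcal/mol too low.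

Let us look at the motion across the top. The computed saddle point has a single imaginary frequency of 884i cm-1. Of the stretching of the four forming and breaking bonds in the imaginary mode, C3-H2 makes up 54%, and of the stretching of the four forming and breaking bonds in the imaginary mode, C2-H2 makes up 46%.

Now the lengths, one bond at a time. The new bond to H2 ends as C3-H2 at 1.11 Å at the product end of the path, and the transition state has C3-H2 at 1.70 Å at the transition state. The forecast of 1.45 Å for C3-H2 came out 0.25 Å too short. The new bond to nitrogen ends as N4-C2 at 1.39 Å at the product end of the path, and the transition state has N4-C2 at 1.49 Å at the transition state. The forecast of 1.95 Å for N4-C2 came out 0.46 Å too long. The two breaking bonds start with C2-H2 at 1.09 Å at the reactant end of the path and C3-N4 at 1.39 Å. The transition state has C2-H2 at 1.53 Å at the transition state and C3-N4 at 1.52 Å.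

Next come the electrons. By bond order is meant the Wiberg bond order in the IAO basis, by charge the IAO charge, at B3LYP-D3(BJ)/def2-SVP. The migrating atom carries a charge of 0.15 e on H2 at the reactant end of the path, and then a charge of -0.13 e on H2 at the transition state. Between the molecules, partner B has given up 0.28 e of charge at the transition state, and partner A has taken up 0.28 e of charge at the transition state.

How far has each bond come at the top of the climb? C3-H2 stands at 30% of its change in bond order at the transition state, and N4-C2 stands at 78% of its change in bond order. C2-H2 stands at 56% of its change in bond order, and C3-N4 stands at 27% of its change in bond order. The guess that the hydrogen transfer would be further advanced does not hold: by these bond orders it lags, on balance, behind the amino transfer. On average the four forming and breaking bonds stand at 48% of their change in bond order. The blind forecast that the transition state would be central holds: the transition state is central.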